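Notes to self on the ring contraction `[H]/N=C1/[N:6]=[CH:3][N:7](C)[C:5]1=C>>[H]/N=C1/[N:6](/[CH:3]=[N:7]/C)[C:5]1=C`. What the drawing shows: the reactant `[H]/N=C1/[N:6]=[CH:3][N:7](C)[C:5]1=C` is a five-membered ring. C5 carries an exocyclic methylene group and sits between N7, which bears a methyl group, and the ring carbon that carries the exocyclic imine. N6 is bonded to that same imine carbon and to C3, and C3 is the carbon with one hydrogen between N6 and N7. In the product `[H]/N=C1\[C:5](=C)[N:6]1/[CH:3]=[N:7]/C` a three-membered ring is left, made of N6, C5 and the imine carbon, and C3 with N7 and its methyl group hangs from N6 as a side arm.

The bond bookkeeping is short. C5-N6 forms. N7-C5 breaks. N7-C3 rises to a double bond, and C3-N6 drops to a single bond. At the saddle point the reacting atoms C5, N6, C3 and N7 make a ring of four atoms.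

What would one guess from the structures alone? The forecaster reasoned that C5 walks across the amidine unit from one nitrogen to the other. It reasoned that the reactant's conjugation would be given up for a small ring loaded with two exocyclic double bonds, so the step should be strongly endothermic. From that the forecaster inferred a late transition state that should look like the product, and it expected the barrier to sit above the reaction energy. On sequence, the forecaster argued that C5 would have to loosen from N7 so that N6 could swing toward C5, and that the new bond would close only near the end. The forecaster pictured a single saddle with nothing in between, so the path should be one continuous stage.

Conventions, so I can read this again later: barriers are counted from the minimum at the reactant end of the path; unless something else is named they are given in electronic energy, in the gas phase, at B3LYP-D3(BJ)/def2-SVP. Also, by bond order is meant the Wiberg bond order in the IAO basis, by charge the IAO charge.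

Now along the path, from the reactant end. The thing to watch at the first stop is the pair of distances from C5 to its two nitrogen partners: 24% into the stretch of the path in which the bonds change, the electronic energy at B3LYP-D3(BJ)/def2-SVP in the gas phase stands at 63.8 kcal/mol above the minimum at the reactant end of the path; C5-N6 is 2.32 Å long (bond order 0.06), N7-C5 is 1.98 Å long (0.72).

Next question: where is the top? In the calculation the transition state lies at 64% of the stretch of the path in which the bonds change. The climb comes out as a 93.7 kcal/mol barrier in electronic energy above the minimum at the reactant end of the path at B3LYP-D3(BJ)/def2-SVP in the gas phase. A single point on the same geometry has a 98.2 kcal/mol barrier in electronic energy above the minimum at the reactant end of the path at ωB97M-V/def2-TZVP//B3LYP-D3(BJ)/def2-SVP in the gas phase. On the height, the blind forecast of 55.0 kcal/mol for the barrier in electronic energy above the minimum at the reactant end of the path at B3LYP-D3(BJ)/def2-SVP in the gas phase lies 38.7 kcal/mol under the calculated value.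

Past the top, look again at the same two contacts of C5: 76% into the stretch of the path in which the bonds change, the electronic energy at B3LYP-D3(BJ)/def2-SVP in the gas phase stands at 90.6 kcal/mol above the minimum at the reactant end of the path; C5-N6 is 1.99 Å long (bond order 0.64), N7-C5 is 2.65 Å long (0.06).

How do the two sigma bonds share the path? The computed bond orders say that N7-C5 is half changed at 36% of the stretch of the path in which the bonds change, and that C5-N6 is half changed at 67% of that stretch. As to the sequence, the blind forecast that N7-C5 would change before C5-N6 along the path holds: along the path N7-C5 changes before C5-N6. The forecast that the transition state would be late holds: judged by how far the bond changes have come, the transition state is late. Concerning the profile as a whole, the forecast that the path would run in one stage holds: the path has a single stage.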